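Start with what is drawn. The reactant `C[Si](C)(C)[C@@H:2]1[CH:9]=[CH:6][CH:4]=[CH:1]C1` is a six-membered ring. C2 is a saturated ring carbon that carries the trimethylsilyl group and H2. On one side of C2 sits the ring methylene group, on the other C9. From C9 the chain of doubly bonded carbons runs through C6 and C4 to C1, and C1 is joined to the same methylene group. In the product `C[Si](C)(C)[C:2]1=[CH:9][CH:6]=[CH:4][CH2:1]C1` the hydrogen stands on C1 and the silyl group stands on a doubly bonded carbon. Read bond by bond: H2-C2 breaks and H2-C1 forms. C2-C9 rises to a double bond, and so does C6-C4. C9-C6 drops to a single bond, and so does C4-C1. The whole change is `C[Si](C)(C)[C@H:2]1C[CH:1]=[CH:4][CH:6]=[CH:9]1>>C[Si](C)(C)[C:2]1=[CH:9][CH:6]=[CH:4][CH2:1]C1`.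

What would one make of this with the structures alone? The forecaster pictured the hydrogen bridging the two carbons while the double bonds shift. It reasoned that the ring already keeps the two ends near each other. It also reasoned that a carbon must flatten and that a bond to hydrogen must be given up on the way, so a real climb was expected. The forecaster thought the silyl group would ease the loss of the hydrogen from its carbon, and that the silyl group should sit more comfortably on a doubly bonded carbon, which should take something off the barrier. On the place of the saddle point the forecaster committed to central. It expected the old bond to hydrogen to go before the new one comes. It expected one passage, with no intermediate on the way.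

Now along the path, with two conventions set down beforehand. On the energies, unless something else is named, an energy here is an electronic energy at B3LYP-D3(BJ)/def2-SVP in the gas phase, and a barrier is counted from the minimum at the reactant end of the path. On the bonds, the bond orders are of Wiberg's kind, in the IAO basis.

Look at H2 and its two carbon partners near the reactant end: at 5% of the stretch of the path in which the bonds change the electronic energy at B3LYP-D3(BJ)/def2-SVP in the gas phase is 17.4 kcal/mol above the minimum at the reactant end of the path, with H2-C1 at 2.08 Å (bond order 0.05), H2-C2 at 1.13 Å (0.85).

The next thing to watch is where the hydrogen stands between its two carbons at the top of the path. There, at 50% of that stretch the energy is 39.4 kcal/mol, with H2-C1 at 1.55 Å (bond order 0.42), H2-C2 at 1.52 Å (0.44).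

How high is that top? The path's own level yields a 39.4 kcal/mol barrier in electronic energy above the minimum at the reactant end of the path at B3LYP-D3(BJ)/def2-SVP in the gas phase. A single-point energy on the same geometries comes out as a 41.0 kcal/mol barrier in electronic energy above the minimum at the reactant end of the path at ωB97M-V/def2-TZVP//B3LYP-D3(BJ)/def2-SVP in the gas phase. On the height, the blind forecast of 36.0 kcal/mol for the barrier in electronic energy above the minimum at the reactant end of the path at B3LYP-D3(BJ)/def2-SVP in the gas phase came out 3.4 kcal/mol too low.

Where does the saddle point sit? The blind forecast that the transition state would be central holds: judged by how far the bond changes have come, the transition state is central.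

Do the two bonds to H2 change one by one? As for the sequence, the forecast that H2-C2 would change before H2-C1 along the path stays open: the calculation does not settle it.

That leaves the shape of the path: the forecast that the path would run in one stage holds: the path runs in one stage.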